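`[CH2:2]=[N+:4]=[N-:6].C/[CH:9]=[CH:7]/C>>C[C@H:9]1[CH2:2][N:4]=[N:6][C@@H:7]1C`

`[CH2:2]=[N+:4]=[N-:6].C[Si](C)(C)/[CH:7]=[CH:9]/C>>C[Si](C)(C)[C@@H:7]1[N:6]=[N:4][CH2:2][C@H:9]1C`

As drawn, from left to right, either reaction is a 1,3-dipolar cycloaddition of a diazo compound to an alkene.

Both the methyl member and the trimethylsilyl member start from diazomethane, and in both the partner is a trans alkene, C9 to C7, with a methyl group on C9. Diazomethane is a chain of three atoms, C2, N4 and N6, drawn with a plus charge on N4 and a minus charge on N6. The two new bonds are C2-C9 and N6-C7: the carbon end of the chain joins C9, and the end nitrogen joins C7. C2-N4 drops to a single bond and C9-C7 drops to a single bond; as drawn, no bond breaks outright. One group separates the two alkenes. In the methyl member, C7 carries a methyl group; in the trimethylsilyl member, C7 carries a trimethylsilyl group, attached through its silicon atom. This group stands directly on a reacting carbon, the atom at which N6-C7 forms. Each product is a neutral five-membered ring of C2, N4, N6, C7 and C9, with a double bond between N4 and N6. C2 ends up as a ring methylene, and the ring carries the methyl group on C9 and the varied group on C7.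

Both media use one set of geometries, optimised in the gas phase; every barrier below is an electronic energy at B3LYP-D3(BJ)/def2-SVP; the two barriers have the same kind of zero: the separated molecules; at 1.0 kcal/mol or less a gap counts as too close to call.

For the methyl member the barrier in the gas phase is 15.4 kcal/mol, for the trimethylsilyl member it is 11.6 kcal/mol; between the two lies a gap of 3.8 kcal/mol, the trimethylsilyl member being the lower.

The barriers in a conductor-like polarizable continuum model of acetonitrile are 16.2 kcal/mol for the methyl member and 12.3 kcal/mol for the trimethylsilyl member; the gap is 3.9 kcal/mol, and the lower barrier is the trimethylsilyl member's.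

With the change of medium the methyl member's barrier moves by +0.8 kcal/mol and the trimethylsilyl member's by +0.7 kcal/mol; with its sign, as the trimethylsilyl member's barrier less the methyl member's, the gap reads -3.8 kcal/mol and then -3.9 kcal/mol: a move of 0.1 kcal/mol.

Taking the counted pairs of the class together, 122 pairs of 141 reactions, 0.8 kcal/mol is the median size of a barrier's move and 0.5 kcal/mol that of a gap's; eight of ten gaps move by 1.1 kcal/mol or less; 101 of the pairs have a gap that is called in the gas phase: in the conductor-like model of acetonitrile the order is kept in 96 of these, turned round in none and too close to call in 5; the count takes in this pair too.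

For a further pair of this class, the gap in the conductor-like model of acetonitrile is usually found within 1.1 kcal/mol of the gap in the gas phase; a single barrier moves further, though by less than twice as much: 0.8 kcal/mol in the median against 0.5 kcal/mol; how true the continuum model is lies outside these numbers.

With 0.1 kcal/mol, the move of this pair's gap lies within the allowance of 1.1 kcal/mol; the trimethylsilyl member has the lower barrier in the gas phase and in the conductor-like model of acetonitrile alike: the order holds.

How often such an estimate holds was counted on some computed cases of the class; for further cases it may hold less often.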